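What would you think first on seeing this reaction: `COC[C:7]1=[CH:1][C@@H:9](C)[N:3]=[N:6][CH2:8]1>>COC[C:7](/[CH:1]=[CH:9]/C)=[CH2:8].[N:3]#[N:6]`? The forecaster pictured the ring coming apart in one concerted event. As drawn, from left to right, this step is a retro-Diels-Alder loss of dinitrogen from a 3,6-dihydropyridazine to a diene.

Read the ring with me before going on. It has six atoms: C7, C1, C9, N3, N6 and C8. C7 and C1 share the carbon-carbon double bond of the ring, and N3 and N6 share the nitrogen-nitrogen double bond. C9 carries a methyl group and is joined to N3. C8 is a methylene carbon joined to N6. C7 carries the methoxymethyl group. What has to change? C9-N3 and C8-N6 break. C9-C1 and C7-C8 each rise to a double bond, C1-C7 drops to a single bond, and N6-N3 ends as the triple bond of dinitrogen.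

What might the methyl group do? The forecaster reasoned that it would break the symmetry of the ring. It expected C9-N3 to be the more advanced bond, since that carbon terminus could tolerate more radical or cationic character. The forecaster reasoned that C8-N6 would lag slightly because C8 would offer no such help and the methoxymethyl group would do little electronically. The forecaster therefore expected C9-N3 to be the longer of the two stretched bonds at the transition state.

And how far along the path should that point sit? The forecaster reasoned that both bonds would have to stretch a good way before any stabilising cyclic delocalisation set in. It judged that the transition state would be central.

How high should the barrier be? The forecaster reasoned that dinitrogen should leave easily because the leaving fragment would be very stable and the cyclic transition state would be well organised. It expected the methyl group on C9 to ease the barrier a little. Keep these expectations in mind, because you will want each one beside its number.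

Now the calculation, one question at a time. Start with the motion that carries the ring apart, where the calculation has a single imaginary frequency of 515i cm-1. Within that motion, C9-N3 makes up 47% of the stretching of the two breaking bonds in the imaginary mode, and C8-N6 makes up 53% of the stretching of the two breaking bonds in the imaginary mode.

What about the lengths? Take the bond at the methyl end. It starts from a C9-N3 distance of 1.52 Å at the reactant end of the path and reaches a C9-N3 distance of 1.83 Å at the transition state. The forecast of 2.20 Å for C9-N3 is 0.37 Å longer than the calculated value. Move across to the methylene end, where the optimised structures have a C8-N6 distance of 1.51 Å at the reactant end of the path and a C8-N6 distance of 1.81 Å at the transition state. The forecast of 2.05 Å for C8-N6 is 0.24 Å longer than the calculated value. Side by side, C9-N3 at the transition state, 1.83 Å, and C8-N6, 1.81 Å, are about the same.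

Turn now to the bonding: charges are IAO charges and bond orders are Wiberg bond orders in the IAO basis, at B3LYP-D3(BJ)/def2-SVP. The two breaking bonds show a C9-N3 bond order of 0.58 at the transition state and a C8-N6 bond order of 0.61. The carbon framework shows a C9-C1 bond order of 1.26, a C7-C8 bond order of 1.25 and a C1-C7 bond order of 1.55. The nitrogen pair stands at an N6-N3 bond order of 2.33. Its charges come next. N6 carries -0.10 e on N6 at the reactant end of the path and then -0.07 e on N6 at the transition state. N3 carries -0.10 e on N3 at the reactant end of the path and then -0.08 e on N3 at the transition state.

How far have the breaking bonds come? C9-N3 has made 38% of its change in bond order, and C8-N6 has made 36% of its change in bond order. The two breaking bonds have made 37% of their change in bond order on average. At the transition state, C9-N3 and C8-N6 are about equally far along. And the look of the saddle point? The blind forecast that the transition state would be central does not hold: this is an early transition state. The path runs in one stage, and along the path C9-N3 and C8-N6 change together.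

That leaves the energies. Energies are given in electronic energy at ωB97M-V/def2-TZVP//B3LYP-D3(BJ)/def2-SVP in the gas phase, unless something else is named, and a barrier is counted from the reactant at its lowest located minimum. Across the whole step the calculation has a reaction energy of -35.9 kcal/mol in electronic energy between the separate, relaxed molecules of the two sides at ωB97M-V/def2-TZVP//B3LYP-D3(BJ)/def2-SVP in the gas phase. How high is the climb? It comes out as a 12.5 kcal/mol barrier in electronic energy above the reactant at its lowest located minimum at ωB97M-V/def2-TZVP//B3LYP-D3(BJ)/def2-SVP in the gas phase. The blind forecast of 31.0 kcal/mol for the barrier in electronic energy above the reactant at its lowest located minimum at ωB97M-V/def2-TZVP//B3LYP-D3(BJ)/def2-SVP in the gas phase lies 18.5 kcal/mol over the calculated value.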